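`Fc1ccc([C:1]#[N+:6][O-:7])cc1.O=C[C:3](Cl)=[CH2:8]`

The bonds change within a ring of five atoms: C1, N6 and O7 of the nitrile oxide `[O-:7][N+:6]#[C:1]c1ccc(F)cc1`, and C8 and C3 of the chloro-substituted enal `[CH2:8]=[C:3](Cl)C=O`. As drawn, two bonds form. C1-C8 forms between the nitrile oxide carbon and the methylene end of the alkene, and O7-C3 forms between the oxide oxygen and the carbon that bears both chlorine and the aldehyde group. Within the same ring, C1-N6 drops to a double bond and C8-C3 drops to a single bond. The product `O=C[C@@:3]1(Cl)[CH2:8][C:1](c2ccc(F)cc2)=[N:6][O:7]1` is a five-membered heterocycle in which C3 has become a stereocentre. At the saddle point the aldehyde carbonyl group is s-cis to the reacting C8-C3 double bond.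

A single saddle point joins these structures, yet how high is it, and against which quantity is the height to be quoted? Which of the corrections beyond the bare electronic energy move the number, and by how much? What do other levels return for unchanged geometries?

A convention is needed at this point: energies are given in electronic energy at ωB97M-V/def2-TZVP//B3LYP-D3(BJ)/def2-SVP in the gas phase, unless something else is named, and a barrier is counted from the separated molecules. In that convention the calculation finds a barrier in electronic energy above the separated molecules at ωB97M-V/def2-TZVP//B3LYP-D3(BJ)/def2-SVP in the gas phase that comes to 10.5 kcal/mol.

The kinds of energy are taken in turn. For the vibrational ground state, going from electronic energy to electronic energy with zero-point energy at B3LYP-D3(BJ)/def2-SVP in the gas phase moves the barrier, counted from the separated molecules, by 0.8 kcal/mol, which counts as about the same. The enthalpy of activation is the difference in heat content between the saddle point and the starting molecules, that is, the electronic difference corrected for zero-point and thermal energy and for the pressure-volume term. For this case, going from electronic energy to enthalpy at B3LYP-D3(BJ)/def2-SVP in the gas phase moves the barrier, counted from the separated molecules, by 0.5 kcal/mol, which counts as about the same. The free energy is a different matter: going from electronic energy to free energy (harmonic, 1 atm) at B3LYP-D3(BJ)/def2-SVP in the gas phase raises the barrier, counted from the separated molecules, by 12.9 kcal/mol. When the low modes are handled after Grimme, going from electronic energy to free energy (low modes after Grimme, 1 atm) at B3LYP-D3(BJ)/def2-SVP in the gas phase raises the barrier, counted from the separated molecules, by 13.9 kcal/mol. The standard state is the remaining choice of this group, and going from electronic energy to free energy (harmonic, 1 M) at B3LYP-D3(BJ)/def2-SVP in the gas phase raises the barrier, counted from the separated molecules, by 11.1 kcal/mol. With both choices made, going from electronic energy to free energy (low modes after Grimme, 1 M) at B3LYP-D3(BJ)/def2-SVP in the gas phase raises the barrier, counted from the separated molecules, by 12.0 kcal/mol.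

The level of theory is varied next, on fixed structures: keeping the structures of the saddle point and of the minima on both sides as B3LYP-D3(BJ)/def2-SVP gave them, the barrier in electronic energy above the separated molecules in the gas phase is 4.9 kcal/mol at B3LYP-D3(BJ)/def2-SVP, 12.9 kcal/mol at M06-2X/def2-TZVP, 5.0 kcal/mol at PBE0-D3(BJ)/def2-SVP and 10.5 kcal/mol at ωB97M-V/def2-TZVP. Set against the geometry's own level, going from B3LYP-D3(BJ)/def2-SVP to PBE0-D3(BJ)/def2-SVP//B3LYP-D3(BJ)/def2-SVP, in electronic energy in the gas phase, moves the barrier, counted from the separated molecules, by 0.2 kcal/mol, which counts as about the same. For the second functional, going from B3LYP-D3(BJ)/def2-SVP to M06-2X/def2-TZVP//B3LYP-D3(BJ)/def2-SVP, in electronic energy in the gas phase, raises the barrier, counted from the separated molecules, by 8.1 kcal/mol.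

What this case shows is a set of correct values for one saddle point, each tied to its own definition. Among them, the computed profile has a barrier in free energy (harmonic, 1 M) above the separated molecules at ωB97M-V/def2-TZVP//B3LYP-D3(BJ)/def2-SVP in the gas phase that comes to 21.5 kcal/mol.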